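`[CH:6]#[N+:7][NH-:9].C1C[C:3](=[O:4])C1`

Student: Which bonds change when this nitrile imine meets cyclobutanone, and what does the calculation report for the step?

Tutor: The ring of atoms in which the bonds change is C3, O4, C6, N7 and N9, and it comes from this reaction as drawn: `[CH:6]#[N+:7][NH-:9].C1C[C:3](=[O:4])C1>>C1C[C:3]2(C1)[NH:9][N:7]=[CH:6][O:4]2`.

As drawn, from left to right, this step is a 1,3-dipolar cycloaddition of a nitrile imine to a carbonyl group.

On the left, `[CH:6]#[N+:7][NH-:9]` is the nitrile imine, with one hydrogen on C6, a formal positive charge on N7, and both one hydrogen and a formal negative charge on N9. Its partner `[O:4]=[C:3]1CCC1` is cyclobutanone, a ring of four carbons in which C3 is the carbonyl carbon and O4 the carbonyl oxygen. On the right stands one molecule, `[CH:6]1=[N:7][NH:9][C:3]2(CCC2)[O:4]1`, a spiro compound in which a new five-membered ring shares C3 with the four-membered ring. Two bonds are new on this side: C6-O4 and N9-C3. O4-C3 drops to a single bond. C6-N7 is drawn triple on the left and double on the right. The product is drawn with no formal charges.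

Everything here is at B3LYP-D3(BJ)/def2-SVP in the gas phase, the geometries and harmonic frequencies too; a reaction energy here is the product side's energy less the reactant side's, taken between the separate, relaxed molecules of the two sides; the class is one in which two molecules become one. This step's reaction energy is -48.0 kcal/mol in electronic energy and -42.0 kcal/mol with zero-point energy: a correction of +6.0 kcal/mol. Zero-point energy is what vibrations hold even at absolute zero; two molecules end as one, so free motion has turned into further vibrations, and the product side holds more zero-point energy. For the 22,029 computed steps of whatever class in which two molecules become one, the largest with 28 non-hydrogen atoms, around a median of +4.5 kcal/mol, four in five of the corrections lie from +3.4 kcal/mol to +5.6 kcal/mol; for a similar step of a class not counted here: add 4.5 kcal/mol to its electronic reaction energy; margin 1.1 kcal/mol. That margin comes from the classes counted, most of them cycloadditions, and holds less often outside them. +5.2 kcal/mol is the median correction of 67 counted steps of this one class; four in five of them lie from +4.2 kcal/mol to +6.3 kcal/mol; the step told here stands inside that range. With the class known, add 5.2 kcal/mol to a further step's electronic reaction energy to get the one with zero-point energy, with a margin of 1.1 kcal/mol, as far as that range reaches from the median; the margins told here describe the correction's spread, not the reaction energy's accuracy. Here the rule by the count of molecules yields -43.5 kcal/mol and the calculation -42.0 kcal/mol: a gap of 1.5 kcal/mol, outside that rule's margin of 1.1 kcal/mol. Worked with the class's median, -48.0 kcal/mol plus 5.2 kcal/mol comes to -42.8 kcal/mol, 0.8 kcal/mol from the computed -42.0 kcal/mol, inside the class's margin of 1.1 kcal/mol; here the class's rule comes nearer.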